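`C[O:3][C@H:6](O)[CH:5]=[C:9](O)O`

C9-O3 forms and C6-O3 breaks in `C[O:3][C@H:6](O)[CH:5]=[C:9](O)O>>C[O:3][C:9](O)(O)/[CH:5]=[CH:6]/O`. The steps classed with this one are steps that start from one molecule, taken from two public data sets and computed anew; they share one pattern of bonds with it: a carbon-oxygen bond forms, a carbon-oxygen bond breaks, a carbon-carbon single bond becomes a double bond and a carbon-carbon double bond becomes a single bond. Of a structure only the changing bonds, and which of them have an atom in common, decide on membership; 10 non-hydrogen atoms is the largest member's size.

The reactant `C[O:3][C@H:6](O)[CH:5]=[C:9](O)O` is an open chain of three carbons, C6, C5 and C9. C6 is a stereocentre: it carries a hydrogen, a hydroxyl group and a methoxy group, whose oxygen is O3, and a single bond joins it to C5. C5 carries one hydrogen and is joined to C9 by a double bond. C9 has no hydrogen and bears two hydroxyl groups. The methoxy oxygen changes carbon, from one end of the chain to the other. Between the carbons the double bond shifts along the chain: C9-C5 drops to a single bond and C6-C5 rises to a double bond. At the saddle point the reacting atoms O3, C6, C5 and C9 form a ring of four atoms. What is new in the product `C[O:3][C:9](O)(O)/[CH:5]=[CH:6]/O` is a carbon-carbon double bond drawn trans, between C5 and C6, and a C9 that now bears three oxygens, the methoxy group and two hydroxyl groups, on single bonds. C6 now bears one hydroxyl group and one hydrogen and is no stereocentre.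

The two barriers are taken from the minimum at the reactant end of the path; one level serves throughout, B3LYP-D3(BJ)/def2-SVP, for geometries and harmonic frequencies too; free energies are for an ideal gas at 1 atm, 298.15 K; in this class one molecule passes through the saddle point. To reach a free energy of activation the electronic barrier is corrected for zero-point energy, for thermal enthalpy and, through minus the temperature times its change, for entropy. -1.6 kcal/mol: that is the correction of this step, whose barrier is 47.6 kcal/mol in electronic energy and 46.0 kcal/mol in free energy. In the 284 steps counted for this class the median correction is -2.2 kcal/mol, four in five from -3.3 kcal/mol to -0.7 kcal/mol; this step's correction lies inside that range. To estimate a further step of this class, take 2.2 kcal/mol off its electronic barrier and expect to be within 1.5 kcal/mol, as for at least four in five counted steps. The rule's answer for this step is 45.4 kcal/mol, the calculated barrier 46.0 kcal/mol; they part by 0.6 kcal/mol: inside the margin.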